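This case begins with a forecast made blind. The forecaster could see the structures of the reactant and the product, the list of bonds that change, the level of calculation and the medium. It could see no number from the calculation. Nothing in the drawing gives the height of the barrier, the lengths at the transition state or how far each bond has changed there.

The step as drawn is `[H]/N=[C:9](\[CH:1]=[N:4]\O)[CH3:5]>>[H]/N=[C:9]1\[N:4](O)[CH:1]1[CH3:5]`. In the reactant, C9 carries the imine nitrogen and the methyl carbon C5 and is joined to C1, which is doubly bonded to the oxime nitrogen N4. In the product, C5 is bonded to C1, and C9, C1 and N4 make up a three-membered ring. The imine nitrogen stays on C9 as an exocyclic double bond, and the hydroxyl group stays on N4. C5-C1 forms, and C9-N4 forms in the same step. C5-C9 breaks, and C1-N4 drops to a single bond.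

The forecaster pictured N4 swinging onto C9 as the methyl group moved from C9 to C1. It reasoned that this neutral shift would be costly because the methyl group would have to bridge two carbons with no cationic centre to draw it toward C1. The forecaster argued that the loss of conjugation along the chain and the closing of a small ring would add to that cost. It combined these penalties into one estimate of the barrier. The forecaster judged that a strongly uphill step should have a transition state resembling the product. It therefore expected a late transition state with the ring nearly closed. C9-N4 should be compressed well below a nonbonded separation. C5-C9 should be stretched, with the methyl group bridging the two carbons almost symmetrically.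

The calculation comes next, and the height of the barrier is the place to begin. Energies are given in electronic energy at ωB97M-V/def2-TZVP//B3LYP-D3(BJ)/def2-SVP in the gas phase, unless something else is named, and a barrier is counted from the minimum at the reactant end of the path. On the geometries optimised at B3LYP-D3(BJ)/def2-SVP, the saddle point's and those of the minima on both sides, the barrier in electronic energy above the minimum at the reactant end of the path in the gas phase comes to 95.7 kcal/mol at B3LYP-D3(BJ)/def2-SVP, 94.8 kcal/mol at M06-2X/def2-TZVP and 96.2 kcal/mol at ωB97M-V/def2-TZVP. The blind forecast of 62.0 kcal/mol for the barrier in electronic energy above the minimum at the reactant end of the path at ωB97M-V/def2-TZVP//B3LYP-D3(BJ)/def2-SVP in the gas phase lies 34.2 kcal/mol under the calculated value. The step as a whole carries a 30.5 kcal/mol reaction energy in electronic energy between the minima at the two ends of the path at ωB97M-V/def2-TZVP//B3LYP-D3(BJ)/def2-SVP in the gas phase.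

The geometry of the saddle point can now be taken bond by bond. The new bond to the methyl carbon appears with C5-C1 measuring 1.51 Å at the product end of the path and C5-C1 measuring 1.77 Å at the transition state. For the bond that closes the ring, the optimised structures have C9-N4 measuring 1.39 Å at the product end of the path and C9-N4 measuring 2.29 Å at the transition state. The forecast of 1.75 Å for C9-N4 is 0.54 Å shorter than the calculated value. For the bond that breaks, the calculation has C5-C9 measuring 1.51 Å at the reactant end of the path and C5-C9 measuring 2.07 Å at the transition state. The forecast of 2.05 Å for C5-C9 is 0.02 Å shorter than the calculated value and counts as a hit.

How far has each bond travelled by the saddle point? By bond order is meant the Wiberg bond order in the IAO basis, by charge the IAO charge, at B3LYP-D3(BJ)/def2-SVP. The two new bonds stand at a C5-C1 bond order of 0.61 at the transition state and a C9-N4 bond order of 0.21, and the breaking bond shows a C5-C9 bond order of 0.30. By both length and bond order, the methyl group bridges less symmetrically than forecast, lying closer to C1 than to C9. The former double bond has a C1-N4 bond order of 1.27. At the nitrogen of the ring closure, the charges are -0.08 e on N4 at the reactant end of the path and -0.35 e on N4 at the transition state. Its carbon partner carries 0.17 e on C9 at the reactant end of the path and 0.29 e on C9 at the transition state.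

The path runs in one stage. Along the path C5-C1 changes before C9-N4, and along the path C5-C9 changes before C9-N4. In terms of progress, C5-C1 has covered 60% of the way to its product bond order at the transition state, and C9-N4 has covered 20% of the way to its product bond order. C5-C9 has covered 71% of the way to its product bond order. On average the three forming and breaking bonds stand at 50% of their change in bond order. The blind forecast that the transition state would be late does not hold: this is a central transition state.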